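`c1ccc([C:5]#[N+:3][S-:8])cc1.COC(=O)O[CH:6]=[CH2:2]`

Two bonds have to be made, C5-C2 and S8-C6, in `c1ccc([C:5]#[N+:3][S-:8])cc1.COC(=O)O[CH:6]=[CH2:2]>>COC(=O)O[C@H:6]1[S:8][N:3]=[C:5](c2ccccc2)[CH2:2]1`. Nothing is drawn as breaking outright. C5-N3 goes from a triple bond to a double bond, and C2-C6 drops to a single bond. S8 and N3 stay joined, the phenyl ring stays on C5, the carbonate oxygen stays on C6, and a five-membered ring closes. As drawn, from left to right, this step is a 1,3-dipolar cycloaddition of a nitrile sulfide to an alkene.

The saddle point and the minima on both sides were optimised at B3LYP-D3(BJ)/def2-SVP, and every other level here is a single point on those geometries. Before I plan around a step like this, I want plain answers. How high is the climb to the saddle point? How far does that number differ from one level to the next? What is the reaction energy at each level?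

What follows is electronic energy at B3LYP-D3(BJ)/def2-SVP in the gas phase, with each barrier counted from the separated molecules, wherever nothing else is named. For the climb, the calculation gives a barrier of 3.9 kcal/mol in electronic energy above the separated molecules at B3LYP-D3(BJ)/def2-SVP in the gas phase. Change only the basis set and the computed value is a barrier of 4.2 kcal/mol in electronic energy above the separated molecules at B3LYP-D3(BJ)/6-31G(d)//B3LYP-D3(BJ)/def2-SVP in the gas phase. Change the functional and keep the basis set, and the step has a barrier of 3.4 kcal/mol in electronic energy above the separated molecules at PBE0-D3(BJ)/def2-SVP//B3LYP-D3(BJ)/def2-SVP in the gas phase. Changing both functional and basis set brings a barrier of 8.7 kcal/mol in electronic energy above the separated molecules at ωB97M-V/def2-TZVP//B3LYP-D3(BJ)/def2-SVP in the gas phase. Another functional with a diffuse basis set brings a barrier of 9.9 kcal/mol in electronic energy above the separated molecules at ωB97X-D/6-311+G(d,p)//B3LYP-D3(BJ)/def2-SVP in the gas phase. That same functional with the triple-zeta basis set brings a barrier of 10.8 kcal/mol in electronic energy above the separated molecules at ωB97X-D/def2-TZVP//B3LYP-D3(BJ)/def2-SVP in the gas phase.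

Now the whole step, from the two starting molecules to the ring. The calculation assigns it a reaction energy that comes to -45.3 kcal/mol in electronic energy between the separate, relaxed molecules of the two sides at B3LYP-D3(BJ)/def2-SVP in the gas phase. Next in line is a reaction energy that comes to -46.4 kcal/mol in electronic energy between the separate, relaxed molecules of the two sides at B3LYP-D3(BJ)/6-31G(d)//B3LYP-D3(BJ)/def2-SVP in the gas phase. Then comes a reaction energy that comes to -54.2 kcal/mol in electronic energy between the separate, relaxed molecules of the two sides at PBE0-D3(BJ)/def2-SVP//B3LYP-D3(BJ)/def2-SVP in the gas phase. The next entry is a reaction energy that comes to -53.8 kcal/mol in electronic energy between the separate, relaxed molecules of the two sides at ωB97M-V/def2-TZVP//B3LYP-D3(BJ)/def2-SVP in the gas phase. After it stands a reaction energy that comes to -50.2 kcal/mol in electronic energy between the separate, relaxed molecules of the two sides at ωB97X-D/6-311+G(d,p)//B3LYP-D3(BJ)/def2-SVP in the gas phase. The series closes with a reaction energy that comes to -49.4 kcal/mol in electronic energy between the separate, relaxed molecules of the two sides at ωB97X-D/def2-TZVP//B3LYP-D3(BJ)/def2-SVP in the gas phase.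

Back to the barrier, with each level now set against the level of the geometry, in the same order. For the basis set swap alone, in electronic energy in the gas phase, the change from B3LYP-D3(BJ)/def2-SVP to B3LYP-D3(BJ)/6-31G(d)//B3LYP-D3(BJ)/def2-SVP moves the barrier, counted from the separated molecules, by 0.3 kcal/mol: the two values count as about the same. For the swap of functional alone, in electronic energy in the gas phase, the change from B3LYP-D3(BJ)/def2-SVP to PBE0-D3(BJ)/def2-SVP//B3LYP-D3(BJ)/def2-SVP moves the barrier, counted from the separated molecules, by 0.5 kcal/mol: the two values count as about the same. With both swapped, in electronic energy in the gas phase, the change from B3LYP-D3(BJ)/def2-SVP to ωB97M-V/def2-TZVP//B3LYP-D3(BJ)/def2-SVP raises the barrier, counted from the separated molecules, by 4.8 kcal/mol. For the diffuse basis set, in electronic energy in the gas phase, the change from B3LYP-D3(BJ)/def2-SVP to ωB97X-D/6-311+G(d,p)//B3LYP-D3(BJ)/def2-SVP raises the barrier, counted from the separated molecules, by 6.0 kcal/mol. For the triple-zeta basis set, in electronic energy in the gas phase, the change from B3LYP-D3(BJ)/def2-SVP to ωB97X-D/def2-TZVP//B3LYP-D3(BJ)/def2-SVP raises the barrier, counted from the separated molecules, by 6.9 kcal/mol.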